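`C[C:2]1=[C:7](c2ncco2)[CH2:1][N:8]=[N:6][CH2:4]1`

A methyl group on C2 and an oxazole ring on C7 are the substituents of the carbon-carbon double bond in the reactant of `C[C:2]1=[C:7](c2ncco2)[CH2:1][N:8]=[N:6][CH2:4]1>>C[C:2]([C:7](c1ncco1)=[CH2:1])=[CH2:4].[N:8]#[N:6]`. The step drawn here, read from left to right, is a retro-Diels-Alder loss of dinitrogen from a 3,6-dihydropyridazine to a diene. The reactant is one molecule with a six-membered ring of four carbons and two nitrogens, in the sequence C2, C7, C1, N8, N6, C4. The oxazole ring is joined to C7 through its carbon between oxygen and nitrogen. Neither C2 nor C7 carries a hydrogen, and N6 and N8 bear only their ring neighbours. C1 and C4 are methylene groups: C1 links C7 to N8, and C4 links C2 to N6. The product side holds two separate molecules: an open-chain diene with methylene ends at C1 and C4, and dinitrogen, made up of N6 and N8. Two bonds break, C1-N8 and C4-N6, and no bond joins atoms that stood apart in the reactant. C1-C7 rises to a double bond, and C2-C4 rises to a double bond. C7-C2 drops to a single bond. N6-N8 rises to a triple bond. Electronic energies in the gas phase are used throughout; one set of geometries, optimised at B3LYP-D3(BJ)/def2-SVP, serves both levels; a reaction energy is the difference between the separate, relaxed molecules of the two sides. At B3LYP-D3(BJ)/def2-SVP this step's reaction energy is -26.3 kcal/mol; at B3LYP-D3(BJ)/def2-TZVP it is -33.0 kcal/mol: a shift of -6.7 kcal/mol. Among the 345 steps counted for this class, the shift has its median at -6.1 kcal/mol; -6.6 kcal/mol to -5.5 kcal/mol holds eight of ten; this step is among those counted and lies under that span. As to a further step of the class, take 6.1 kcal/mol off its reaction energy at B3LYP-D3(BJ)/def2-SVP to estimate the one at B3LYP-D3(BJ)/def2-TZVP; the margin is 0.6 kcal/mol, as far as that span reaches from the median; such a margin covers the move from one level to the other and says nothing of the error left at the second. For this step the rule yields -26.3 kcal/mol less 6.1 kcal/mol, that is -32.4 kcal/mol; the calculation at B3LYP-D3(BJ)/def2-TZVP has -33.0 kcal/mol; the difference, 0.6 kcal/mol, is inside the margin; a step beyond the span's end nearer the median can still lie inside the margin, which is the span's longer side.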